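Start with the groups at the reacting atoms in `C/[C:6](=[C:4](\N)[C:3]#N)[NH2:5]>>C[C:6]#[C:4]N.N#[C:3][NH2:5]`: C6 bears a methyl group and the amino group N5, and C4 bears a further amino group and the cyano group, whose carbon is C3. The steps classed with this one are steps that start from one molecule, taken from a public data set and computed anew; they share one pattern of bonds with it: a carbon-nitrogen bond forms, a carbon-carbon bond breaks, a carbon-nitrogen bond breaks and a carbon-carbon double bond becomes a triple bond. For the class it counts which bonds change and which of them share an atom, nothing else in the molecule; no member has more than 10 non-hydrogen atoms. The reactant `C/[C:6]([NH2:5])=[C:4](\N)[C:3]#N` is an open chain of four carbons with a double bond between C4 and C6, two amino groups, and the cyano group at one end. Careful with the two amino groups: the one on C6 is N5, the reacting one, and the one on C4 carries no label. As drawn, N5 and C3 stand on the same side of the double bond. One neutral molecule splits into two neutral molecules. N5-C3 forms, C4-C3 breaks, C6-N5 breaks, and the C4-C6 double bond rises to a triple bond. At the saddle point, C3, C4, C6 and N5 form a ring of four atoms. New in `C[C:6]#[C:4]N` is the triple bond, with the methyl group on C6 and the amino group on C4 as its two substituents. New in `N#[C:3][NH2:5]`, cyanamide, is the N5-C3 bond: C3 now bears N5 and the nitrile nitrogen. Electronic energies in the gas phase, barriers from the minimum at the reactant end of the path; both levels on geometries from B3LYP-D3(BJ)/def2-SVP. This step's barrier reads 83.9 kcal/mol at B3LYP/def2-SVP and 84.3 kcal/mol at B3LYP-D3(BJ)/def2-SVP, a move by +0.4 kcal/mol. Of its class 56 steps are computed alike: for them that move has a median of -0.1 kcal/mol, and eight of ten lie between -1.1 kcal/mol and +0.5 kcal/mol: this step lies inside that span. A small median move, -0.1 kcal/mol: the allowance is what to mind; what carries over to a next step computed alike is the barrier at B3LYP/def2-SVP plus the class's median, with an allowance of 1.0 kcal/mol, as an estimate of the barrier at B3LYP-D3(BJ)/def2-SVP: of the steps counted, eight of ten or more bear that out. On this step itself the barrier at B3LYP/def2-SVP lies 0.4 kcal/mol from the one at B3LYP-D3(BJ)/def2-SVP; the median added brings it to 83.8 kcal/mol, 0.5 kcal/mol away: within the allowance; for this one step adding the median widens the miss. This step belongs to the 56 steps counted.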